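The forecaster saw the drawn structures, the list of bonds that change, the level and the medium, and no number of the calculation. The reactant `C/N=C1/C[CH2:7][O:1]1` is a four-membered ring that holds one oxygen, O1, and an exocyclic imine carbon bearing an N-methyl group. C7 is the ring methylene bonded to O1, and it carries the two hydrogens H7a and H7b. In the step `C/N=C1/C[CH2:7][O:1]1>>C/N=C1/C[C-:7]=[O+:1]1.[H][H]` C7-H7a breaks, C7-H7b breaks and H7a-H7b forms, so that molecular hydrogen leaves from a single carbon. What remains is `C/N=C1/C[C-:7]=[O+:1]1`, drawn with a negative formal charge on C7, a positive one on O1 and a double bond between them. The three reacting atoms C7, H7a and H7b make up a three-membered ring at the transition state.

The forecaster reasoned that the loss of two hydrogens from one carbon should be costly. It reasoned that both bonds from carbon to hydrogen would have to stretch before the new bond between the hydrogens could pay anything back. The product was expected to lie high in energy, since a divalent carbon supported only by an oxygen lone pair should stand well above a saturated methylene. From that climb the forecaster concluded that the transition state would be late, and it expected the bond between the two hydrogens to be close to its final length there. The forecaster thought that one hydrogen might leave somewhat ahead of the other, but it could name no leader. For C7-H7a it therefore guessed an intermediate length, between those that the two breaking bonds might show. The barrier was expected to stay a little below the worst case, because the oxygen lone pair should delocalize into the emerging divalent carbon and the ring should partly preorganize the geometry.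

The geometry comes first. The two bonds start alike, with C7-H7a at 1.10 Å at the reactant end of the path and C7-H7b at 1.10 Å. The calculation places the saddle point at lengths of 0.96 Å for H7a-H7b and 1.85 Å for C7-H7a and 1.26 Å for C7-H7b at the transition state. For reference, the free hydrogen molecule has H7a-H7b at 0.76 Å at the product end of the path. The two breaking bonds differ at the saddle point: C7-H7a at the transition state, 1.85 Å, is longer than C7-H7b, 1.26 Å.

The question of how far each bond has changed needs a convention: bond orders are Wiberg bond orders in the IAO basis and charges are IAO charges, at B3LYP-D3(BJ)/def2-SVP. By this measure the calculation finds that C7-H7a stands at 47% of its change in bond order at the transition state, that C7-H7b stands at 41% of its change in bond order and that H7a-H7b stands at 39% of its change in bond order. On average, the three forming and breaking bonds have made 42% of their change in bond order on average. The ring bond to oxygen takes part as well, with a bond order of 1.15 for C7-O1. The charges separate the two hydrogens, which begin with H7a with a charge of 0.13 e at the reactant end of the path and H7b with a charge of 0.13 e. The calculation gives H7a with a charge of -0.06 e at the transition state and H7b with a charge of 0.15 e. As for the course of the path, the path has a single stage.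

The energies also need a convention: unless something else is named, an energy here is an electronic energy at M06-2X/def2-TZVP on geometries from B3LYP-D3(BJ)/def2-SVP in the gas phase, and a barrier is counted from the minimum at the reactant end of the path. The calculation gives a reaction energy of 82.0 kcal/mol in electronic energy between the minima at the two ends of the path at M06-2X/def2-TZVP//B3LYP-D3(BJ)/def2-SVP in the gas phase. Across the three methods, the same saddle point gives a barrier in electronic energy above the minimum at the reactant end of the path in the gas phase of 94.3 kcal/mol at B3LYP-D3(BJ)/def2-SVP, 97.6 kcal/mol at ωB97M-V/def2-TZVP and 100.4 kcal/mol at M06-2X/def2-TZVP.

The guesses can now be held against these values one at a time. On the height of the climb, the blind forecast of 88.0 kcal/mol for the barrier in electronic energy above the minimum at the reactant end of the path at M06-2X/def2-TZVP//B3LYP-D3(BJ)/def2-SVP in the gas phase came out 12.4 kcal/mol too low. On the look of the saddle point, the blind forecast that the transition state would be late does not hold: this is a central transition state. On the new bond, the blind forecast of 0.98 Å for H7a-H7b at the transition state came out 0.02 Å too long, which counts as a hit. On the breaking bond that was asked about, the forecast of 1.55 Å for C7-H7a came out 0.30 Å too short.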